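The forecaster could see two drawn structures, the list of bonds that change, the method and the question; it could see none of the calculated energies, lengths or bond orders. The drawings themselves say a good deal. To fix the names, partner A is `[CH2:9]=[C:2](C)[CH:6]=[O:1]`, which bears O1, C2, C6 and C9, and partner B is `[CH:8]1=[CH:3]C1`, which bears C3 and C8. In partner A the chain runs from O1 through C6 and C2 to C9, and C2 carries a methyl group. Partner B is a three-membered ring with one double bond, between C3 and C8. In the product `C[C:2]1=[CH:6][O:1][C@H:8]2C[C@H:3]2[CH2:9]1` two new bonds appear: C9-C3 forms and O1-C8 forms. This closes a six-membered ring that contains one oxygen and shares an edge with the three-membered ring. Within that new ring C2-C6 rises to a double bond, while C9-C2 drops to a single bond, C6-O1 drops to a single bond and C3-C8 drops to a single bond.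

From this the forecaster reasoned toward the geometry of the saddle point. It thought that the carbonyl group makes the four-atom chain poor in electrons, so that the main orbital contact should run from the filled orbital of the small ring's double bond into the empty orbital of the chain. The forecaster pictured the biggest lobe of that empty orbital on the methylene end of the chain. The carbon-carbon bond was therefore expected to be the shorter of the two at the saddle point, and the carbon-oxygen bond was expected to stay clearly longer. On the barrier, the forecaster argued that the small ring's double bond is raised in energy and that the reaction should release a lot of energy, so the climb should be easier than with an ordinary alkene. Because of that large release and the still long forming bonds, the forecaster expected a transition state that comes early on the path.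

Now to the calculation, geometry first. The reacting atoms form a ring of six atoms at the saddle point, in the exo arrangement, and the path has a single stage. The optimised structure has C9-C3 measuring 2.15 Å at the transition state. On this carbon-carbon distance, the forecast of 2.15 Å for C9-C3 was exactly right, which counts as a hit. The other contact shows O1-C8 measuring 2.26 Å. The forecast of 2.45 Å for O1-C8 was 0.19 Å too long. For scale, the finished ring has C9-C3 measuring 1.52 Å at the product end of the path and O1-C8 measuring 1.40 Å.

The next question is how far the bonding has come at this point. A word on terms: by bond order is meant the Wiberg bond order in the IAO basis, by charge the IAO charge, at B3LYP-D3(BJ)/def2-SVP. In the calculation C9-C3 stands at 35% of its change in bond order at the transition state, and O1-C8 stands at 22% of its change in bond order. Across the pair, on average the two forming bonds stand at 28% of their change in bond order. Where the saddle point lies on the path: the blind forecast that the transition state would be early holds: the transition state is early.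

What remains is the energy. As a convention, what follows is enthalpy at ωB97M-V/def2-TZVP on geometries from B3LYP-D3(BJ)/def2-SVP in the gas phase wherever nothing else is named, with each barrier counted from the separated molecules. The product side is reached with a -48.9 kcal/mol reaction energy in enthalpy between the separate, relaxed molecules of the two sides at ωB97M-V/def2-TZVP//B3LYP-D3(BJ)/def2-SVP in the gas phase. To see what the climb is made of, the two partners can be bent into their saddle-point shapes separately and then brought into contact: the 13.6 kcal/mol of electronic energy to distort partner A, the 7.2 kcal/mol of electronic energy to distort partner B and the electronic interaction energy of -8.4 kcal/mol between them add up to the barrier of 12.4 kcal/mol in electronic energy above the separated molecules at B3LYP-D3(BJ)/def2-SVP in the gas phase. Between the two bending costs, the electronic distortion energy of partner A at B3LYP-D3(BJ)/def2-SVP in the gas phase, 13.6 kcal/mol, is larger than that of partner B, 7.2 kcal/mol. With the better energy method and thermal terms, the computed climb is a barrier in enthalpy above the separated molecules at ωB97M-V/def2-TZVP//B3LYP-D3(BJ)/def2-SVP in the gas phase that comes to 19.7 kcal/mol. Against that figure, the blind forecast of 15.0 kcal/mol for the barrier in enthalpy above the separated molecules at ωB97M-V/def2-TZVP//B3LYP-D3(BJ)/def2-SVP in the gas phase was 4.7 kcal/mol too low.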